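Notes to self on the addition of an imine to a two-aza-diene. On seeing the structures, the forecaster thought of a cycloaddition of the hetero Diels-Alder type. It pictured a four-atom conjugated chain whose two ends would close onto the two ends of a carbon-nitrogen double bond.

What the drawings say by themselves: partner A is `[H]/[N:8]=[CH:5]\C`, which bears C5 and N8, and partner B is `[CH2:2]=[N:6][C:3](=[CH2:9])C`, which bears C2, C3, N6 and C9. The whole reaction with labels is `[H]/[N:8]=[CH:5]\C.C[C:3]([N:6]=[CH2:2])=[CH2:9]>>C[C:3]1=[N:6][CH2:2][CH:5](C)[NH:8][CH2:9]1`. C2-C5 forms and C9-N8 forms, and the product `C[C:3]1=[N:6][CH2:2][CH:5](C)[NH:8][CH2:9]1` is a six-membered ring. In the drawings C5-N8 drops to a single bond, C3-C9 drops to a single bond, C2-N6 drops to a single bond, and C3-N6 rises to a double bond. Each partner carries one methyl group, on C5 and on C3.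

Now the forecaster's argument for the barrier. The forecaster reasoned that the electronic match would be poor. In the forecaster's view C2 should be the electrophilic end of the chain and C9 the nucleophilic end. It reasoned likewise that C5 would be the electrophilic site of the imine and N8 the nucleophilic one. The forming bonds would then pair electrophile with electrophile and nucleophile with nucleophile, so the forecaster expected scant stabilisation by charge transfer at the saddle point. The forecaster judged the imine a weak partner for additions of this sort anyway. It thought that the methyl group on C3 would enrich the chain mildly, and that this would leave the mismatch uncured. From all this a fairly high barrier was expected for the uncatalysed reaction.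

On geometry, the forecaster expected a moderate difference between the two forming bonds. It reasoned that the carbon-carbon bond would run ahead, and that the carbon-nitrogen bond would lag because of its unfavourable pairing. The carbon-carbon distance was therefore guessed to be the shorter of the two at the saddle point. The forecaster pictured both partial bonds as stretched but engaged, with rehybridisation at all four ends, so it expected a central transition state.

Over to the calculation, geometry before energies. The reacting atoms form a ring of six atoms at the saddle point, and along the path the bonds change in one stage. For the carbon-carbon contact the optimised structure has C2-C5 at 2.35 Å at the transition state. The forecast of 2.15 Å for C2-C5 is 0.20 Å shorter than the calculated value. The carbon-nitrogen contact comes out as C9-N8 at 2.01 Å. On that distance, the forecast of 2.25 Å for C9-N8 is 0.24 Å longer than the calculated value. For reference, the finished ring has C2-C5 at 1.54 Å at the product end of the path and C9-N8 at 1.47 Å.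

A convention before the bond orders: the bond orders are of Wiberg's kind, in the IAO basis and the charges are IAO charges, at B3LYP-D3(BJ)/def2-SVP. For the two new bonds, the bond order of C9-N8 at the transition state, 0.44, is larger than that of C2-C5, 0.28. The four bonds that only change order stand as follows: the imine shows a bond order of 1.60 for C5-N8 at the transition state, and the chain shows a bond order of 1.41 for C3-C9, a bond order of 1.33 for C3-N6 and a bond order of 1.59 for C2-N6. Measured as progress, C2-C5 stands at 28% of its change in bond order, while C9-N8 stands at 43% of its change in bond order. The guess that the carbon-carbon bond would run ahead and be the shorter of the two does not hold. On average the two forming bonds stand at 36% of their change in bond order. Where the saddle point sits on the path: the blind forecast that the transition state would be central does not hold: this is an early transition state.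

Energies. Convention to remember: unless something else is named, an energy here is an electronic energy at ωB97M-V/def2-TZVP on geometries from B3LYP-D3(BJ)/def2-SVP in the gas phase, and a barrier is counted from the complex of the two partners. Splitting the climb from the separated molecules into its parts, the 5.9 kcal/mol of electronic energy to distort partner A, the 19.7 kcal/mol of electronic energy to distort partner B and the electronic interaction energy of -9.8 kcal/mol between them add up to the barrier of 15.8 kcal/mol in electronic energy above the separated molecules at B3LYP-D3(BJ)/def2-SVP in the gas phase. Between the two partners, the electronic distortion energy of partner B at B3LYP-D3(BJ)/def2-SVP in the gas phase, 19.7 kcal/mol, is larger than that of partner A, 5.9 kcal/mol. Across the whole step the calculation finds a reaction energy in electronic energy between the minima at the two ends of the path at ωB97M-V/def2-TZVP//B3LYP-D3(BJ)/def2-SVP in the gas phase that comes to -30.9 kcal/mol. The climb itself is a barrier in electronic energy above the complex of the two partners at ωB97M-V/def2-TZVP//B3LYP-D3(BJ)/def2-SVP in the gas phase that comes to 28.2 kcal/mol. The blind forecast of 28.0 kcal/mol for the barrier in electronic energy above the complex of the two partners at ωB97M-V/def2-TZVP//B3LYP-D3(BJ)/def2-SVP in the gas phase lies 0.2 kcal/mol under the calculated value and counts as a hit.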